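Student: The same nitrile oxide and the same methylcyclopropene can join in two orientations; which one has which barrier, and what sets the two transition states apart?

Tutor: Let us begin with what the drawings show. The dipole is `Fc1ccc([C:4]#[N+:5][O-:8])cc1`. Its carbon C4 carries the fluorophenyl ring and is joined to N5, which bears the formal positive charge; O8 at the far end bears the formal negative charge. The partner is `C[C:6]1=[CH:7]C1`, a ring of three carbons. C6 holds the methyl group, C7 holds a hydrogen, and both are joined to the same methylene carbon. The two ends of the dipole are unlike, and the two ends of the double bond are unlike, so there are two ways to pair them.

On the methyl-bearing carbon at oxygen path, C4-C7 forms and O8-C6 forms, giving `C[C@@:6]12C[C@@H:7]1[C:4](c1ccc(F)cc1)=[N:5][O:8]2`. On the methyl-bearing carbon at carbon path, C4-C6 forms and O8-C7 forms, giving `C[C@:6]12C[C@H:7]1[O:8][N:5]=[C:4]2c1ccc(F)cc1`. On either path the reacting atoms form a ring of five atoms at the transition state.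

What would one say from the structures alone? A forecaster who saw no number reasoned that the aryl-bearing dipole carbon would need to come close to the alkene. It reasoned that the hydrogen-bearing carbon would give this end room, away from the methyl group. The forecaster argued that the methyl group should push electron density into the double bond, so that the remote carbon would carry the bigger frontier orbital coefficient. It thought that the substituted carbon would be better able to bear partial positive character as the oxygen closes in. The small oxygen was expected to lose little by going to the methyl-bearing carbon. The forecaster expected that the methyl-bearing carbon at oxygen path would have the lower barrier. With one methyl group as the only difference, the gap was expected to be small yet clear.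

A word on conventions: unless something else is named, an energy here is an electronic energy at ωB97M-V/def2-TZVP on geometries from B3LYP-D3(BJ)/def2-SVP in the gas phase, and a barrier is counted from the separated molecules. On the ranking, the blind forecast that the methyl-bearing carbon at oxygen path would have the lower barrier holds: the barrier in electronic energy above the separated molecules at ωB97M-V/def2-TZVP//B3LYP-D3(BJ)/def2-SVP in the gas phase on the methyl-bearing carbon at carbon path, 11.9 kcal/mol, is higher than that on the methyl-bearing carbon at oxygen path, 9.7 kcal/mol. For the size of the separation, the blind forecast of 2.0 kcal/mol for the gap by which the methyl-bearing carbon at oxygen path would lie below the other, both barriers taken in electronic energy above the separated molecules at ωB97M-V/def2-TZVP//B3LYP-D3(BJ)/def2-SVP in the gas phase, came out 0.2 kcal/mol too small, which counts as a hit.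

Now let us follow each path to its saddle point, and here by bond order is meant the Wiberg bond order in the IAO basis, at B3LYP-D3(BJ)/def2-SVP. The optimised structure of the one path has lengths of 2.28 Å for C4-C7 and 2.46 Å for O8-C6 at the transition state of the methyl-bearing carbon at oxygen path, and there the two forming bonds have made 20% of their change in bond order on average. The other path's saddle point shows lengths of 2.30 Å for C4-C6 and 2.35 Å for O8-C7 at the transition state of the methyl-bearing carbon at carbon path, and the two forming bonds have made 21% of their change in bond order on average. As for the position along the way, the transition state is early in both paths.

Which features separate the two saddle points? Take the progress of the new bonds: the mean share of their change in bond order that the two forming bonds have made at the transition state of the methyl-bearing carbon at oxygen path, 20%, and that at the transition state of the methyl-bearing carbon at carbon path, 21%, are about the same. Next, how evenly the bond changes go along with one another: the synchronicity at the transition state of the methyl-bearing carbon at oxygen path, 0.84, is smaller than that at the transition state of the methyl-bearing carbon at carbon path, 0.93.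

You may also ask where each path ends. For the products, the reaction energy in electronic energy between the separate, relaxed molecules of the two sides at ωB97M-V/def2-TZVP//B3LYP-D3(BJ)/def2-SVP in the gas phase on the methyl-bearing carbon at carbon path, -72.6 kcal/mol, is higher than that on the methyl-bearing carbon at oxygen path, -75.7 kcal/mol.

One further check uses the energies that belong to the geometries themselves, where the barrier in electronic energy above the separated molecules at B3LYP-D3(BJ)/def2-SVP in the gas phase on the methyl-bearing carbon at carbon path, 7.9 kcal/mol, is higher than that on the methyl-bearing carbon at oxygen path, 5.7 kcal/mol.

That leaves your question about the barriers from the common zero. In the calculation, the barrier in electronic energy above the separated molecules at ωB97M-V/def2-TZVP//B3LYP-D3(BJ)/def2-SVP in the gas phase of the methyl-bearing carbon at carbon path lies 2.2 kcal/mol above that of the methyl-bearing carbon at oxygen path, and the methyl-bearing carbon at oxygen path is favoured over the methyl-bearing carbon at carbon path, of the paths computed.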